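The bonds to be made in `Clc1ccc([C:8]#[N+:7][S-:9])cc1.CC(C)(C)[C:3]#[CH:6]>>CC(C)(C)[c:3]1[c:8](-c2ccc(Cl)cc2)[n:7][s:9][cH:6]1` are C8-C3 and S9-C6, and the drawn triple bonds C8-N7 and C3-C6 have to become bonds of a ring. Nothing is lost from either partner: every atom of the two reactants reappears in the product, so the drawn change is one of connections alone.

The nitrile sulfide `[S-:9][N+:7]#[C:8]c1ccc(Cl)cc1` offers a chain of three atoms, C8, N7 and S9. C8 carries the chlorophenyl ring, with the chlorine para to C8, and is triply bonded to N7. N7 carries a formal positive charge, and S9, at the end of the chain, carries a formal negative charge. The alkyne `[CH:6]#[C:3]C(C)(C)C` offers C3 and C6, joined by a triple bond; C3 carries the tert-butyl group and C6 carries the terminal hydrogen.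

The two ends of the chain, C8 and S9, are the atoms that need new partners, and the two alkyne carbons are the partners on offer. The two alkyne carbons differ, so two pairings can be drawn, each giving its own isomer. The pairing in this reaction joins C8 to C3 and S9 to C6.

The product `CC(C)(C)[c:3]1[cH:6][s:9][n:7][c:8]1-c1ccc(Cl)cc1` has a five-membered ring of three carbons, one nitrogen and one sulfur. Going round it from S9, one meets N7, C8, C3 and C6, and then S9 again. The tert-butyl group and the chlorophenyl ring stand on neighbouring ring carbons, and the hydrogen stays on C6, next to S9. The formal charges on N7 and S9 are gone in the product as drawn.

No structure was relaxed in a solvent: each number there rests on single points at the gas-phase geometries and is set against the gas phase; energies are electronic, at B3LYP-D3(BJ)/def2-SVP, the barrier counted from the complex of the two partners; 0.5 kcal/mol or less counts as about the same. For this step the calculation finds a barrier of 20.3 kcal/mol in the gas phase. The conductor-like model raises the barrier by 1.4 kcal/mol in acetonitrile and raises it by 0.7 kcal/mol in toluene. The tert-butyl group stays on C3 and the chlorophenyl ring stays on C8 from reactant to product. SMD raises the barrier by 1.7 kcal/mol in acetonitrile and raises it by 1.1 kcal/mol in toluene. Which of the two continuum models is used, the conductor-like one or SMD, moves the barrier by no more than 0.5 kcal/mol for either solvent. Charges are IAO charges. The labelled atoms are, as drawn, C8, N7 and S9 of the nitrile sulfide and C3 and C6 of the alkyne; at them C8-C3 and S9-C6 form, and the triple bonds C8-N7 and C3-C6 become ring bonds. The labelled atoms bear about as much charge, whatever its sign, at the transition state as at the reactant end of the path. In every 100 steps computed alike whose labelled atoms bear about as much charge, signs aside, at the transition state, acetonitrile in the conductor-like model lowers the barrier in 46, raises it in 18 and leaves it about the same in 36: this step belongs to the 18 with the higher barrier; in SMD acetonitrile raises this step's barrier.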